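`COC(OC)/[N:5]=[C:1](\C)[O:7][c:2]1ccccc1`

C2-N5 has to be made and C2-O7 has to be broken in `COC(OC)/[N:5]=[C:1](\C)[O:7][c:2]1ccccc1>>COC(OC)[N:5]([C:1](C)=[O:7])[c:2]1ccccc1`. As drawn, from left to right, this step is a Chapman rearrangement. On the left stands `COC(/[N:5]=[C:1](\C)[O:7][c:2]1ccccc1)OC`, a phenyl imidate: C1 carries a double bond to N5, and O7 links C1 to the phenyl ring at C2. On the right stands `COC(OC)[N:5]([C:1](C)=[O:7])[c:2]1ccccc1`, a tertiary amide, in which the new bond C2-N5 attaches the phenyl ring directly to N5. C2-O7 is lost, which leaves O7 bonded to C1 alone. O7-C1 rises to a double bond, making O7 the carbonyl oxygen of the amide, and C1-N5 drops to a single bond. N5 has two neighbours in the imidate and three in the amide, whereas C2 is a ring carbon on both sides, bonded to oxygen on the left and to nitrogen on the right. The other five ring carbons carry hydrogen alone, so the phenyl ring bears no substituent apart from the reacting link at C2. At N5 sits a dimethoxymethyl group, a single carbon with two methoxy groups and one hydrogen; at C1 sits a methyl group. Between O7 and N5 stands C1 alone, so C2 exchanges one end of a three-atom chain for the other. The two sides are isomers, and neither carries a formal charge. Energies, geometries and harmonic frequencies alike come from B3LYP-D3(BJ)/def2-SVP, gas phase; a reaction energy here is the product side's energy less the reactant side's, taken between the reactant and the product, each at its lowest located minimum; the class is one in which one molecule becomes another. In electronic energy the reaction energy is -21.4 kcal/mol, with zero-point energy -21.0 kcal/mol: this step's correction comes to +0.4 kcal/mol. Zero-point energy is what vibrations hold even at absolute zero; as many molecules leave as entered, and what changes is how stiff the vibrations are. Taking every class together, over 14,077 computed steps in which one molecule becomes another, none larger than 26 non-hydrogen atoms, the corrections centre on a median of 0.0 kcal/mol, with four in five between -0.9 kcal/mol and +1.8 kcal/mol; so a step of no known class is estimated by its electronic reaction energy unchanged, with 1.8 kcal/mol as the margin. +0.6 kcal/mol is the median correction of 151 counted steps of this one class; four in five of them lie from +0.3 kcal/mol to +0.8 kcal/mol; this step lies inside that range. For a further step of the class: add 0.6 kcal/mol to its electronic reaction energy to obtain the one with zero-point energy; margin 0.3 kcal/mol, as far as that range reaches from the median; a margin here is on the correction alone, not on the reaction energy's own accuracy. Worked on this step, the rule by the count of molecules keeps -21.4 kcal/mol; computed: -21.0 kcal/mol; 0.4 kcal/mol apart, inside the count's margin of 1.8 kcal/mol. The class's rule yields -21.4 kcal/mol plus 0.6 kcal/mol, that is -20.8 kcal/mol, and leaves 0.2 kcal/mol to the computed -21.0 kcal/mol: inside the class's margin of 0.3 kcal/mol; of the two the class's rule lands nearer.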